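Bonds to make and break, read off `N[C:7](N)=[N:8][CH:1]=O>>N[CH:7](N)[N:8]=[C:1]=O`: C7-H1 has to form and C1-H1 has to break. Its class: steps of two public data sets, computed anew, in which bonds between the same elements form, break and change their order in the same pattern.

Reactant first. It is one neutral molecule, a guanidine with a formyl group on its imine nitrogen. C7 is the guanidine carbon: it bears two amino groups and a double bond to N8, and it has no hydrogen of its own. N8 carries no hydrogen either; it stands between C7 and C1, joined to C1 by a single bond. C1 is the formyl carbon, with a double bond to oxygen and H1 as its one hydrogen. The two amino groups and the oxygen lie outside the labelled changes, and each stays on the carbon that bears it in the reactant.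

This is a step of one molecule, with no partner taking part. H1 leaves C1 and ends up on C7, two bonds away along the chain, with N8 in between. C1-N8 rises to a double bond. C7-N8 drops to a single bond. At the saddle point the reacting atoms form a ring of four atoms: C1, N8, C7 and H1.

The product is an isocyanate: C1 now has double bonds to N8 and to oxygen and bears no hydrogen, and C7 is a saturated carbon carrying the former H1, the two amino groups and N8.

Electronic energies in the gas phase, barriers from the minimum at the reactant end of the path; both levels on geometries from B3LYP-D3(BJ)/def2-SVP. 56.9 kcal/mol at M06-2X/def2-TZVP, 55.6 kcal/mol at ωB97M-V/def2-TZVP: this step's barrier moves by -1.3 kcal/mol between the two. Over 44 steps of the class, computed alike, that change has a median of -1.3 kcal/mol; its middle eight tenths run from -2.4 kcal/mol to 0.0 kcal/mol: this step lies inside that span. The barrier at M06-2X/def2-TZVP with the class's median added came within 1.3 kcal/mol of the barrier at ωB97M-V/def2-TZVP in eight of ten or more of these steps: allow for as much on a next step of the class. For this step the sum is 55.6 kcal/mol and the barrier at ωB97M-V/def2-TZVP 55.6 kcal/mol: 0.0 kcal/mol apart, within the allowance; without the median added the miss is 1.3 kcal/mol; this step is itself among the 44 steps counted.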